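A carbonyl group, a methyl group and an ethyl group sit on or next to the reacting atoms of `CC[C:1]1=[CH:2][CH2:7][C:3](=[O:8])[C@@H:6]1C>>CC/[C:1]([CH:2]=[CH2:7])=[CH:6]/C.[C-:3]#[O+:8]`. As drawn, from left to right, this step is a cheletropic loss of carbon monoxide from a cyclic ketone to a diene. The reactant is a five-membered cyclic ketone with the ring sequence C1, C2, C7, C3, C6. C3 carries the carbonyl oxygen O8. C7 is a methylene carbon, and C6 is a stereocentre bearing one hydrogen and the methyl group. C1 bears the ethyl group and is joined by the ring double bond to C2, which bears one hydrogen. C7-C3 breaks and C6-C3 breaks, and C3 leaves with O8 as carbon monoxide, where C3-O8 rises to a triple bond. C7-C2 rises to a double bond, C1-C6 rises to a double bond, and C2-C1 drops to a single bond. The stereocentre at C6 is gone in the diene. The zero of every barrier is the reactant at its lowest located minimum; the geometries are those optimised in the gas phase, and a solvent model enters by single-point energies on them; the barriers told here are electronic energies, all at B3LYP-D3(BJ)/def2-SVP. For this step the calculation gives a barrier of 59.5 kcal/mol in a conductor-like polarizable continuum model of acetonitrile and of 60.9 kcal/mol in the SMD (solvation model based on density) continuum model of acetonitrile: a change of +1.4 kcal/mol. Looking at all 453 counted steps of this class, this change of model moves the barrier by +1.3 kcal/mol in the median; +1.0 kcal/mol to +2.1 kcal/mol covers eight of ten steps; this step belongs to those counted and lies within that span. If a further step of this class is in question, the barrier in the SMD model of acetonitrile is estimated as the one in the conductor-like model of acetonitrile plus 1.3 kcal/mol; the margin that goes with the estimate is 0.8 kcal/mol, the farthest that the span runs from its median; the margin tells how well the one model's barrier can stand in for the other's, nothing on either model's accuracy; the margin of this class is larger than half of its median shift (0.8 kcal/mol against 1.3 kcal/mol): in eight of ten counted steps the barrier shifts the same way, by +1.0 kcal/mol at one end and +2.1 kcal/mol at the other. Carried out on this step, the rule gives 59.5 kcal/mol plus 1.3 kcal/mol, that is 60.8 kcal/mol; the calculation in the SMD model of acetonitrile gives 60.9 kcal/mol; the two lie 0.1 kcal/mol apart, inside the margin; without the 1.3 kcal/mol of the rule the gap is 1.4 kcal/mol.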